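Which bonds have to be made and broken in `CC[CH2:5]\[CH:3]=[CH:7]/[CH:8]=[CH:1]\[CH:11]=[CH:10]\C>>CC/[CH:5]=[CH:3]/[CH:7]=[CH:8]\[CH:1]=[CH:11]/[CH2:10]C`?

The step drawn here, read from left to right, is a [1,7]-sigmatropic hydrogen shift.

One bond breaks, H5-C5, and one forms, H5-C10. H5 is the one atom that changes its partner. The ten carbons stay linked in the same unbranched open chain, and every carbon-carbon connection of the reactant is still there in the product.

What does the reactant look like around these two bonds? Its chain holds three double bonds, C3-C7, C8-C1 and C11-C10, joined by the single bonds C7-C8 and C1-C11. The drawing fixes C3-C7 and C8-C1 as cis double bonds and C11-C10 as a trans double bond.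

What sits at the two reacting carbons? C5 is a saturated methylene carbon attached to C3. It bears H5, a second hydrogen and an ethyl group. C10, at the other end of the triene, is doubly bonded to C11 and bears one hydrogen and a methyl group. C3, C7, C8, C1 and C11 each bear one hydrogen and no other substituent.

What happens along the six carbon-carbon bonds from C5 to C10? Their orders alternate. C3-C7, C8-C1 and C11-C10 each drop to a single bond. C5-C3, C7-C8 and C1-C11 each rise to a double bond.

What is new in the product? C5 now bears one hydrogen and its ethyl group at a double bond. C10 is now a methylene carbon bearing the former H5, a second hydrogen and the methyl group, so an ethyl group ends the chain on each side. C7-C8 and C1-C11 are drawn cis, C5-C3 trans.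

Both barriers count from the reactant at its lowest located minimum, at B3LYP-D3(BJ)/def2-SVP, with geometries and harmonic frequencies of that level, as an ideal gas at 298.15 K and 1 atm; in this class one molecule passes through the saddle point. From electronic to Gibbs free energy a barrier adds three changes: zero-point energy, thermal enthalpy, and entropy times minus the temperature. 22.8 kcal/mol in electronic energy, 22.2 kcal/mol in free energy: a correction of -0.6 kcal/mol. Over 333 counted reactions of the class: a median of -0.6 kcal/mol, -1.4 kcal/mol to 0.0 kcal/mol for four in five; here it lies inside that range. Among these reactions a correction of -0.6 kcal/mol brought the electronic barrier to the one in free energy, within a margin of 0.8 kcal/mol, in at least four cases in five. Here: 22.2 kcal/mol with the median correction, 22.2 kcal/mol by the calculation: 0.0 kcal/mol apart, inside the margin.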